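`CCC(=O)[C:3]#[N+:9][S-:4].Clc1cccc([C:6]#[N:2])c1`

Look at the two partners as drawn. In the first, C3 carries a ketone carbonyl group and stands at one end of the chain C3, N9, S4, with a formal positive charge on N9 and a formal negative charge on S4. In the second, C6 and N2 are the carbon and the nitrogen of the cyano group, and C6 sits on a benzene ring with a chlorine in the meta position. Here is the reaction: `CCC(=O)[C:3]#[N+:9][S-:4].Clc1cccc([C:6]#[N:2])c1>>CCC(=O)[c:3]1[n:9][s:4][c:6](-c2cccc(Cl)c2)[n:2]1`. As drawn, from left to right, this step is a 1,3-dipolar cycloaddition of a nitrile sulfide to a cyano group. Which bonds must form? C3-N2 and S4-C6.

How high is the barrier of this step? And what do you count it in, and from where? Let us fix the terms. Unless something else is named, an energy here is an electronic energy at ωB97M-V/def2-TZVP on geometries from B3LYP-D3(BJ)/def2-SVP in the gas phase and a barrier is counted from the separated molecules. The calculation finds a barrier that comes to 7.5 kcal/mol above the separated molecules, in electronic energy at ωB97M-V/def2-TZVP//B3LYP-D3(BJ)/def2-SVP in the gas phase.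

What happens when you include the zero-point energy? You get a barrier that comes to 8.5 kcal/mol above the separated molecules, in electronic energy with zero-point energy at ωB97M-V/def2-TZVP//B3LYP-D3(BJ)/def2-SVP in the gas phase. Now take the next kind of energy, where you read a barrier that comes to 8.2 kcal/mol above the separated molecules, in enthalpy at ωB97M-V/def2-TZVP//B3LYP-D3(BJ)/def2-SVP in the gas phase. Then comes the free energy, with a barrier that comes to 21.4 kcal/mol above the separated molecules, in free energy (harmonic, 1 atm) at ωB97M-V/def2-TZVP//B3LYP-D3(BJ)/def2-SVP in the gas phase. And the treatment of low modes? It gives a barrier that comes to 22.6 kcal/mol above the separated molecules, in free energy (low modes after Grimme, 1 atm) at ωB97M-V/def2-TZVP//B3LYP-D3(BJ)/def2-SVP in the gas phase.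

What about the standard state? The standard state of a free energy is the fixed concentration at which every dissolved species is taken to stand when that free energy is counted. Change to it, and you have a barrier that comes to 19.5 kcal/mol above the separated molecules, in free energy (harmonic, 1 M) at ωB97M-V/def2-TZVP//B3LYP-D3(BJ)/def2-SVP in the gas phase. The low-mode treatment, for its part, brings a barrier that comes to 20.7 kcal/mol above the separated molecules, in free energy (low modes after Grimme, 1 M) at ωB97M-V/def2-TZVP//B3LYP-D3(BJ)/def2-SVP in the gas phase.

Up to here your zero has been the separated molecules. But the two partners also form a complex, a minimum of its own at the reactant end of the path. What does the barrier look like from there? The computed path shows a barrier that comes to 14.9 kcal/mol above the complex of the two partners, in electronic energy at ωB97M-V/def2-TZVP//B3LYP-D3(BJ)/def2-SVP in the gas phase. Take free energy from that same zero, and you find a barrier that comes to 18.9 kcal/mol above the complex of the two partners, in free energy (harmonic, 1 atm) at ωB97M-V/def2-TZVP//B3LYP-D3(BJ)/def2-SVP in the gas phase.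

How far apart do the two zeros lie? Counted from the complex of the two partners the barrier in electronic energy at B3LYP-D3(BJ)/def2-SVP in the gas phase is 8.5 kcal/mol higher than counted from the separated molecules. The depth of the complex is no sharp number here: in a double-zeta basis close partners borrow each other's basis functions, and that lowers both the complex and the transition state by a few kcal/mol against the separated molecules.

Where does the step lead? It leads to `CCC(=O)c1nsc(-c2cccc(Cl)c2)n1`, a product with a five-membered ring. This path shows a -51.8 kcal/mol reaction energy between the minima at the two ends of the path, in electronic energy at ωB97M-V/def2-TZVP//B3LYP-D3(BJ)/def2-SVP in the gas phase. It also shows a -44.3 kcal/mol reaction energy between the minima at the two ends of the path, in electronic energy at B3LYP-D3(BJ)/def2-SVP in the gas phase.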